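`CN1[CH2:1][CH:7]=[CH:2][CH2:9]1>>Cn1[cH:1][cH:7][cH:2][cH:9]1.[H][H]`

`COC(=O)C[C:2]1=[CH:7][CH2:1]N(C)[CH2:9]1>>COC(=O)C[c:2]1[cH:7][cH:1]n(C)[cH:9]1.[H][H]`

One class holds both reactions shown: taken from left to right as drawn, either one is a loss of dihydrogen from a five-membered ring (a 1,4-elimination across the ring).

The single change between the two structures lies at C2: the hydrogen member carries a hydrogen atom there, the (methoxycarbonyl)methyl member a (methoxycarbonyl)methyl group. On the left-hand side of each reaction stands one molecule, a five-membered ring of nitrogen, C1, C7, C2 and C9. Its nitrogen bears a methyl group and is bonded to C1 and C9, C1 holds H1, C9 holds H9, and a double bond joins C7 and C2. On the right-hand side stand two molecules: the ring, with H1 and H9 gone from it, and dihydrogen. The right-hand side has the H1-H9 bond, which the left-hand side lacks, and the bonds H1-C1 and C9-H9 are gone. Within the ring, C1-C7 rises to a double bond, C2-C9 rises to a double bond, and C7-C2 drops to a single bond. On both sides the changed group stands on C2, an atom of the bonds C7-C2 and C2-C9. C2 is next to C9, which carries H9 on the left-hand side, and two bonds away from C1, which carries H1 there.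

The structures of reactants and products were optimised once, at B3LYP-D3(BJ)/def2-SVP, and their harmonic frequencies come from that level too; right-hand side less left-hand side, taken between the separate, relaxed molecules of the two sides: that is either member's reaction energy; the reaction energies compared come from the single level B3LYP-D3(BJ)/def2-SVP, for the gas phase; lower means more negative or less positive, and a lower member is named only where the two differ by more than 1.0 kcal/mol; a molecule's zero-point-corrected energy takes in, beside the electronic energy, the energy that its harmonic vibrations keep at absolute zero. In electronic energy, 3.6 kcal/mol is computed as the reaction energy of the hydrogen member, 5.1 kcal/mol as that of the (methoxycarbonyl)methyl member; the two differ by 1.5 kcal/mol, with the hydrogen member the lower. In the zero-point-corrected energy the hydrogen member shows a reaction energy of -4.0 kcal/mol, the (methoxycarbonyl)methyl member one of -2.6 kcal/mol, so that the hydrogen member lies 1.4 kcal/mol lower. Subtracting the hydrogen member's reaction energy from the (methoxycarbonyl)methyl member's gives the energy of a formal exchange: the (methoxycarbonyl)methyl member's reaction forwards, the hydrogen member's backwards. On going from electronic energy to the zero-point-corrected energy the reaction energy of the hydrogen member shifts by -7.6 kcal/mol, the one of the (methoxycarbonyl)methyl member by -7.7 kcal/mol; the difference reads +1.5 kcal/mol in electronic energy and +1.4 kcal/mol in the zero-point-corrected energy and so changes by 0.1 kcal/mol. For 213 pairs from 178 reactions of the class, the median shift of a reaction energy is 7.7 kcal/mol in size, the median change of a difference 0.1 kcal/mol; eight in ten differences change by 0.1 kcal/mol or less; a lower member is named in electronic energy in 88 pairs; in the zero-point-corrected energy that member stays lower in 80, gives way in none, and the call is too close in 8; this pair is part of that count. On a further pair from this class, the difference in electronic energy serves as the estimate in the zero-point-corrected energy, to within 0.1 kcal/mol eight times out of ten; of the 88 ranked pairs the ranking survives in 80; the 0.1 kcal/mol of a difference compares with 7.7 kcal/mol for a reaction energy on its own: at least double; whether the harmonic treatment is right in itself, these counts do not say. The rule, applied to this pair, misses by 0.1 kcal/mol, within the 0.1 kcal/mol allowed; the ranking is the same both times: the hydrogen member lies lower in electronic energy and in the zero-point-corrected energy.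

How often such an estimate holds was counted on some computed cases of the class; for further cases it may hold less often.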